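`COC(=O)[C:1](C(C)=O)=[N+:3]=[N-:6].C/[CH:5]=[CH:8]\C=O`

We have two bonds to make on this board, C1-C5 and N6-C8, in `COC(=O)[C:1](C(C)=O)=[N+:3]=[N-:6].C/[CH:5]=[CH:8]\C=O>>COC(=O)[C@:1]1(C(C)=O)[N:3]=[N:6][C@@H:8](C=O)[C@H:5]1C`. No bond is lost outright in the drawing, but C1-N3 drops to a single bond and C5-C8 drops to a single bond. C1 carries the ester group and the acetyl group, C5 its methyl group, C8 the aldehyde group. Walk around the new ring and it holds five atoms: C1, N3, N6, C8 and C5. The step drawn here, read from left to right, is a 1,3-dipolar cycloaddition of a diazo compound to an alkene.

Now let us ask what we mean when we say the barrier of this step. There is one saddle point on the board, and several correct numbers belong to it. How high is it in the bare electronic energy? Where does it stand as we move through the other kinds of energy? How far does it travel when we keep the structures and change the method, and what happens when we change the medium? We need a convention before we can write anything down. The level is ωB97M-V/def2-TZVP//B3LYP-D3(BJ)/def2-SVP in the gas phase, the energies are given in electronic energy and a barrier is counted from the separated molecules, unless something else is named. On that footing, the calculation gives a 22.1 kcal/mol barrier above the separated molecules, in electronic energy at ωB97M-V/def2-TZVP//B3LYP-D3(BJ)/def2-SVP in the gas phase.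

Let us go through the kinds of energy, one term at a time. Zero-point energy is the vibrational energy that a molecule keeps in its lowest vibrational state. With that term in, we write a 23.6 kcal/mol barrier above the separated molecules, in electronic energy with zero-point energy at ωB97M-V/def2-TZVP//B3LYP-D3(BJ)/def2-SVP in the gas phase. Next on the board comes a 22.8 kcal/mol barrier above the separated molecules, in enthalpy at ωB97M-V/def2-TZVP//B3LYP-D3(BJ)/def2-SVP in the gas phase. Then we pass to a 37.5 kcal/mol barrier above the separated molecules, in free energy (harmonic, 1 atm) at ωB97M-V/def2-TZVP//B3LYP-D3(BJ)/def2-SVP in the gas phase. The treatment of the low modes brings us to a 38.0 kcal/mol barrier above the separated molecules, in free energy (low modes after Grimme, 1 atm) at ωB97M-V/def2-TZVP//B3LYP-D3(BJ)/def2-SVP in the gas phase. The standard state is the remaining choice, and there we have a 35.6 kcal/mol barrier above the separated molecules, in free energy (harmonic, 1 M) at ωB97M-V/def2-TZVP//B3LYP-D3(BJ)/def2-SVP in the gas phase. Beside it we write a 36.1 kcal/mol barrier above the separated molecules, in free energy (low modes after Grimme, 1 M) at ωB97M-V/def2-TZVP//B3LYP-D3(BJ)/def2-SVP in the gas phase.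

Now we go back to the bare electronic energy, hold the geometries still and change the method that prices them. Keeping the structures of the saddle point and of the minima on both sides as B3LYP-D3(BJ)/def2-SVP gave them, the barrier in electronic energy above the separated molecules in the gas phase is 17.1 kcal/mol at B3LYP-D3(BJ)/def2-SVP, 21.6 kcal/mol at B3LYP-D3(BJ)/def2-TZVP, 24.2 kcal/mol at M06-2X/def2-TZVP, 16.3 kcal/mol at PBE0-D3(BJ)/def2-SVP and 22.1 kcal/mol at ωB97M-V/def2-TZVP. Each of these entries also has a shift against the method that made the geometries. From B3LYP-D3(BJ)/def2-SVP to B3LYP-D3(BJ)/def2-TZVP//B3LYP-D3(BJ)/def2-SVP the barrier, counted from the separated molecules, rises by 4.5 kcal/mol; both barriers are in electronic energy in the gas phase. Going on to the next entry, from B3LYP-D3(BJ)/def2-SVP to M06-2X/def2-TZVP//B3LYP-D3(BJ)/def2-SVP the barrier, counted from the separated molecules, rises by 7.1 kcal/mol; both barriers are in electronic energy in the gas phase. In the same way, from B3LYP-D3(BJ)/def2-SVP to PBE0-D3(BJ)/def2-SVP//B3LYP-D3(BJ)/def2-SVP the barrier, counted from the separated molecules, moves by 0.8 kcal/mol: the two values count as about the same; both barriers are in electronic energy in the gas phase.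

The medium comes last, and we draw four continuum cases. At B3LYP-D3(BJ)/def2-SVP, in electronic energy, a conductor-like polarizable continuum model of toluene in place of the gas phase moves the barrier, counted from the separated molecules, by 0.4 kcal/mol: the two values count as about the same. For the second case, at B3LYP-D3(BJ)/def2-SVP, in electronic energy, the SMD (solvation model based on density) continuum model of toluene in place of the gas phase moves the barrier, counted from the separated molecules, by 0.9 kcal/mol: the two values count as about the same. We turn to the third case: at B3LYP-D3(BJ)/def2-SVP, in electronic energy, a conductor-like polarizable continuum model of acetonitrile in place of the gas phase moves the barrier, counted from the separated molecules, by 0.7 kcal/mol: the two values count as about the same. For the fourth, at B3LYP-D3(BJ)/def2-SVP, in electronic energy, the SMD (solvation model based on density) continuum model of acetonitrile in place of the gas phase moves the barrier, counted from the separated molecules, by 0.2 kcal/mol: the two values count as about the same.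

Where does the step lead? We arrive at a reaction energy of -13.1 kcal/mol between the minima at the two ends of the path, in electronic energy at ωB97M-V/def2-TZVP//B3LYP-D3(BJ)/def2-SVP in the gas phase. We also note a reaction energy of -4.0 kcal/mol between the minima at the two ends of the path, in electronic energy at B3LYP-D3(BJ)/def2-SVP in the gas phase.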